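`C/C(OC(C)C)=[C:2]1/[CH2:3][C:7](=O)[O:4]1`

The bonds that have to be broken and remade lie between the labelled atoms C2, C3, O4 and C7 of `C/C(OC(C)C)=[C:2]1/[CH2:3][C:7](=O)[O:4]1>>CC(OC(C)C)=[C:2]=[O:4].O=[C:7]=[CH2:3]`. As drawn, from left to right, this step is a [2+2] cycloreversion of a 4-alkylidene beta-lactone to two ketenes. The reactant is a single molecule built on a four-membered ring, whose members in sequence are C2, C3, C7 and O4. C2 is an alkene carbon: inside the ring it is bonded to C3 and O4, and outside the ring it carries a double bond to an unlabelled carbon. That unlabelled carbon bears a methyl group and an isopropoxy group, the latter attached through its oxygen. C2 itself bears no hydrogen. C3 is a methylene carbon with two hydrogens, and it links C2 to C7. C7 is a carbonyl carbon: it carries an oxygen outside the ring by a double bond, and inside the ring it is bonded to C3 and O4. O4 is the ring oxygen, the link between C7 and C2, and it forms the ester group of the lactone with C7. Two bonds of the ring break: C3-C2 and C7-O4. They lie opposite each other in the ring. The other two ring bonds, C3-C7 and O4-C2, each rise to a double bond. Two open-chain molecules stand on the right of the arrow. In `CC(OC(C)C)=[C:2]=[O:4]`, the new double bond joins C2 to O4, and C2 now bears two double bonds, one to O4 and one to the carbon with the methyl and isopropoxy groups. In `O=[C:7]=[CH2:3]`, the new double bond joins C3 to C7, and C7 now bears two double bonds, one to C3 and one to its carbonyl oxygen. Both barriers count from the reactant at its lowest located minimum, at B3LYP-D3(BJ)/def2-SVP in the gas phase, with geometries and harmonic frequencies of that level; in this class one molecule passes through the saddle point. The energy that vibrations keep at absolute zero, the zero-point energy, differs between starting point and saddle point: that difference is added. A correction of -2.8 kcal/mol leads from 48.0 kcal/mol in electronic energy to 45.2 kcal/mol with zero-point energy. Four in five of 55 counted reactions of the class show a correction from -3.1 kcal/mol to -2.6 kcal/mol, median -2.8 kcal/mol. Taking 2.8 kcal/mol off the electronic barrier of each of these reactions gave the one with zero-point energy to within 0.3 kcal/mol in at least four cases in five: the margin to keep. 48.0 kcal/mol less 2.8 kcal/mol leaves 45.2 kcal/mol; computed: 45.2 kcal/mol; the gap, 0.0 kcal/mol, lies inside the margin.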